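`COC(=O)[C@H:9]1[CH2:6][C:8](=O)[O:5]1>>COC(=O)[CH:9]=[CH2:6].O=[C:8]=[O:5]`

`CCC[C@H:9]1[CH2:6][C:8](=O)[O:5]1>>CCC[CH:9]=[CH2:6].O=[C:8]=[O:5]`

The pair shown is made of two reactions of a single class: from left to right as drawn, a loss of carbon dioxide from a beta-lactone ([2+2] cycloreversion to an alkene) each time.

One thing differs between the two drawings: the methoxycarbonyl member has a methoxycarbonyl group on C9 where the propyl member has a propyl group. On the left-hand side of each reaction stands one molecule, a beta-lactone with a four-membered ring. The ring runs C9, C6, C8, O5 and back to C9, and C8 carries a carbonyl oxygen outside the ring. On the right-hand side stand two molecules, an alkene and carbon dioxide. Two ring bonds are gone in both members: C6-C8 breaks and C9-O5 breaks. C6-C9 rises to a double bond, which makes the alkene, and O5-C8 rises to a double bond, which makes carbon dioxide. The changed group sits directly on C9, an atom whose bonds change: on a ring carbon at the left, on an alkene carbon at the right, with C6 as the methylene end.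

Lower means further towards the negative; at 1.0 kcal/mol or less apart, two reaction energies are too close to call; the structures of reactants and products were optimised once, at B3LYP-D3(BJ)/def2-SVP, and their harmonic frequencies come from that level too; for both members the reaction energy is taken between the separate, relaxed molecules of the two sides, right-hand side less left-hand side; neither the level nor the medium changes: each number is a reaction energy at B3LYP-D3(BJ)/def2-SVP in the gas phase; the conditions behind a free energy are an ideal gas at 1 atm for each molecule, and 298.15 K; one molecule ends as two in both reactions: translation and rotation are gained at the cost of vibration, a gain of entropy that the free energy counts and the electronic energy does not.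

The methoxycarbonyl member's reaction energy in electronic energy amounts to -13.9 kcal/mol, the propyl member's to -6.9 kcal/mol, so that the methoxycarbonyl member lies 7.0 kcal/mol lower.

The reaction energies in free energy are -27.0 kcal/mol (the methoxycarbonyl member) and -20.8 kcal/mol (the propyl member), so that the methoxycarbonyl member lies 6.2 kcal/mol lower.

Run the propyl member's reaction forwards and the methoxycarbonyl member's backwards, on paper: the energy of that exchange is the propyl member's reaction energy less the methoxycarbonyl member's.

On going from electronic energy to free energy the reaction energy of the methoxycarbonyl member shifts by -13.1 kcal/mol, the one of the propyl member by -13.9 kcal/mol; the difference between the two changes by 0.8 kcal/mol, from +7.0 kcal/mol to +6.2 kcal/mol.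

Within the class (196 counted pairs from 106 reactions), one reaction energy shifts by 13.7 kcal/mol and a pair's difference by 0.4 kcal/mol (median sizes); in eight pairs out of ten the difference changes by 0.7 kcal/mol at most; ranking is possible in electronic energy for 140 pairs: in free energy the ranking comes out the same in 133, opposite in none, too close to call in 7; this pair is part of that count.

In the case of one more pair from this class, take the difference as it stands in electronic energy and use that value in free energy: eight pairs out of ten stay within 0.7 kcal/mol; the lower member stays the lower in 133 of 140 pairs that can be ranked; single reaction energies are shifted at least twice as much, 13.7 kcal/mol against 0.4 kcal/mol in the median; whether the harmonic treatment is right in itself, these counts do not say.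

For this pair the rule is off by 0.8 kcal/mol, a miss outside the 0.7 kcal/mol that covers eight pairs in ten; in electronic energy as in free energy, the lower reaction energy belongs to the methoxycarbonyl member.

How often such an estimate holds was counted on some computed cases of the class; for further cases it may hold less often.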